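In `C[C:4](O)([OH:5])[CH:3](C)[CH:6]=[O:2]>>C[C:4](O)=[O:5].C/[CH:3]=[CH:6]/[OH:2]`, two hydroxyl groups and a methyl group sit on C4 of the reactant, and the neighbouring C3 carries a methyl group, one hydrogen and the aldehyde carbon C6, which bears one hydrogen and is doubly bonded to O2. The steps of one class all share one pattern of changing bonds between the same elements; in this step a hydrogen-oxygen bond forms, a carbon-carbon bond breaks, a hydrogen-oxygen bond breaks, a carbon-carbon single bond becomes a double bond, a carbon-oxygen single bond becomes a double bond and a carbon-oxygen double bond becomes a single bond; the members are steps that start from one molecule, taken from two public data sets and computed anew. The class takes in which changing bonds share an atom and leaves out all else in a structure; in size the members go up to 10 non-hydrogen atoms. The reactant `C[CH:3]([CH:6]=[O:2])[C:4](C)(O)[OH:5]` is a geminal diol and an aldehyde in one molecule, with the diol carbon C4 bonded directly to C3, the carbon next to the aldehyde group. The three carbons C4, C3 and C6 link O5, one of the two hydroxyl oxygens, to the aldehyde oxygen O2. H5 is the hydrogen on O5, and it passes to O2: O5-H5 breaks and O2-H5 forms. The carbon chain is cut where C4-C3 breaks. C4-O5 rises to a double bond, C6-C3 rises to a double bond, and C6-O2 drops to a single bond. At the saddle point the reacting atoms form a ring of six atoms. One molecule gives two. The first product is acetic acid, `C[C:4](=[O:5])O`, in which C4 bears a methyl group, a hydroxyl group and the doubly bonded O5. The second is the enol `C/[CH:3]=[CH:6]/[OH:2]`, drawn trans about the new C6-C3 double bond, with the hydroxyl group O2-H5 on C6 and a methyl group on C3. The two barriers told here count from the minimum at the reactant end of the path; in this class one molecule passes through the saddle point; all at B3LYP-D3(BJ)/def2-SVP, geometries and harmonic frequencies too, as an ideal gas at 298.15 K and 1 atm. To the electronic barrier are added the changes in zero-point energy and thermal enthalpy and the entropy term, which is minus the temperature times the change in entropy. This step has an electronic barrier of 28.8 kcal/mol; in free energy it stands at 24.9 kcal/mol: a correction of -3.9 kcal/mol. Four in five of 31 counted steps of the class show a correction from -4.3 kcal/mol to -1.4 kcal/mol, median -3.6 kcal/mol; this step's correction lies inside that range. A margin of 2.2 kcal/mol around the electronic barrier less 3.6 kcal/mol took in at least four in five of these steps: keep it for a further step. On this step the rule predicts 25.2 kcal/mol, the calculation finds 24.9 kcal/mol, 0.3 kcal/mol away, inside the margin.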